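`CS(=O)(=O)[N:2]=[N+:3]=[N-:5].Brc1ccc([C:8]#[CH:1])cc1`

In the step below, which bonds change between which atoms of the two molecules, and how large is the barrier of the step? On the azide, a methanesulfonyl group sits on N2, the nitrogen at one end of the chain of N2, N3 and N5: its sulfur carries two oxygens and a methyl group, and its remaining bond joins it to N2. N5, at the other end of the chain, carries no substituent. On the alkyne, a para-bromophenyl group sits on C8, and C1, at the other end of the triple bond, bears one hydrogen. The reaction as drawn is `CS(=O)(=O)[N:2]=[N+:3]=[N-:5].Brc1ccc([C:8]#[CH:1])cc1>>CS(=O)(=O)[n:2]1[n:3][n:5][c:8](-c2ccc(Br)cc2)[cH:1]1`. The step drawn here, read from left to right, is a 1,3-dipolar cycloaddition of an azide to an alkyne.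

The azide is drawn as a chain of three nitrogens joined by two double bonds. N3 carries a formal positive charge, N5 carries a formal negative charge, and N2 bears no formal charge. The alkyne is drawn with a triple bond between C1 and C8, and the bromine stands para to the alkyne on the benzene ring. Two bonds form, N2-C1 and N5-C8. Each end of the azide chain is thereby joined to one alkyne carbon: N2, with the sulfonyl group, is joined to C1, with the hydrogen, and N5, with no substituent, is joined to C8, with the aryl group. N2-N3 and N3-N5, drawn double in the azide, and C1-C8, drawn triple in the alkyne, remain as bonds between the same atoms, now aromatic. Neither molecule loses an atom.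

The product holds a new five-membered triazole ring. In it, N2 bears the methanesulfonyl group, C8 bears the para-bromophenyl group, C1 bears its hydrogen, and N3 and N5 carry no substituent and no formal charge.

Counted from the separated molecules; in this class two molecules meet at the saddle point; all at B3LYP-D3(BJ)/def2-SVP, geometries and harmonic frequencies too, as ideal gases at 298.15 K and 1 atm each. From electronic to Gibbs free energy a barrier adds three changes: zero-point energy, thermal enthalpy, and entropy times minus the temperature. This reaction's barrier: 14.9 kcal/mol in electronic energy, 27.4 kcal/mol in free energy; the correction is +12.5 kcal/mol. The entropy term alone comes to +12.1 kcal/mol: at the saddle point two molecules move as one unit, and free motion has turned into vibration. 132 reactions of the class are counted: their median correction is +12.4 kcal/mol, and four of five run from +11.5 kcal/mol to +14.1 kcal/mol; here it lies inside that range. Adding 12.4 kcal/mol to the electronic barrier of each of these reactions gave the one in free energy to within 1.7 kcal/mol in at least four cases in five: the margin to keep. This reaction's own sum, 27.3 kcal/mol, misses the computed 27.4 kcal/mol by 0.1 kcal/mol: inside the margin.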